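`C[C@@H:1](c1ccoc1)[OH:6].C[N:3]=[CH2:4]>>C[C:1](c1ccoc1)=[O:6].C[NH:3][CH3:4]`

`C[C@H:1](c1ncco1)[OH:6].C[N:3]=[CH2:4]>>C[C:1](c1ncco1)=[O:6].C[NH:3][CH3:4]`

As drawn, from left to right, either reaction is an uncatalysed transfer of two hydrogens from an alcohol to an imine.

The 3-furyl member and the oxazol-2-yl member start from the same imine, with a methylene end at C4 and a methyl group on N3. Their alcohols share one core: C1 is a secondary alcohol carbon carrying a methyl group, one hydrogen, H1, and the oxygen O6 with its hydrogen, H6. In both members two bonds form and two break. H1-C1 breaks and H1-C4 forms, so H1 ends up on the old methylene carbon. O6-H6 breaks and H6-N3 forms, so H6 ends up on the nitrogen. C1-O6 rises to a double bond, and C4-N3 drops to a single bond.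

The one group that changes is the ring on C1, so it sits directly on a reacting atom. In the 3-furyl member it is a five-membered ring with one oxygen, joined through a ring carbon that has no bond to that oxygen. In the oxazol-2-yl member it is a five-membered ring with one oxygen and one nitrogen, joined through the carbon between those two atoms. No bond of either ring forms or breaks as drawn. Each alcohol becomes a methyl ketone with its ring on the carbonyl carbon C1, and the imine becomes dimethylamine.

The numbers compared are barriers at B3LYP-D3(BJ)/def2-SVP in the gas phase; no lower barrier is named where the two lie within 1.0 kcal/mol; the two barriers have the same kind of zero: the separated molecules; both kinds of energy rest on the geometries computed at B3LYP-D3(BJ)/def2-SVP, and the harmonic frequencies are computed there too; the free energies are for 298.15 K, each molecule taken as an ideal gas at 1 atm; from two separated molecules a barrier in free energy also counts the free motion that is lost when the two move as one at the saddle point, which the electronic energy leaves out.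

The barriers in electronic energy are 16.1 kcal/mol for the 3-furyl member and 17.6 kcal/mol for the oxazol-2-yl member; the gap is 1.5 kcal/mol, and the lower barrier is the 3-furyl member's.

In free energy the calculation gives 25.5 kcal/mol for the 3-furyl member and 28.3 kcal/mol for the oxazol-2-yl member: the 3-furyl member has the lower barrier, by 2.8 kcal/mol.

The barriers move by +9.4 kcal/mol for the 3-furyl member and by +10.7 kcal/mol for the oxazol-2-yl member between electronic energy and free energy; the gap, the oxazol-2-yl member's barrier less the 3-furyl member's, goes from +1.5 kcal/mol to +2.8 kcal/mol: a move of 1.3 kcal/mol.

With 192 pairs of 189 reactions of this class counted, the same change of the kind of energy moves a barrier by 10.4 kcal/mol in the median and a pair's gap by 0.4 kcal/mol, sizes without sign; eight of ten gaps move by 1.0 kcal/mol or less; of the 103 pairs whose gap is called in electronic energy, the order in free energy is the same in 88, the reverse in none and too close to call in 15; the class's count takes in this pair too.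

Should a further pair of this class come up, take the gap in electronic energy as the estimate of the gap in free energy, usually to within 1.0 kcal/mol; a single barrier is another matter: its median move, 10.4 kcal/mol, is at least twice the gap's, 0.4 kcal/mol; none of these numbers says how accurate the harmonic treatment is.

With 1.3 kcal/mol, the move of this pair's gap lies beyond the allowance of 1.0 kcal/mol; and the order stands: the lower barrier is the 3-furyl member's in electronic energy and in free energy.

How often such an estimate holds was counted on some computed cases of the class; for further cases it may hold less often.

B3LYP-D3(BJ)/def2-SVP puts the electronic barriers too low: on the same geometries ωB97M-V/def2-TZVP gives 27.1 kcal/mol for the 3-furyl member and 29.5 kcal/mol for the oxazol-2-yl member.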